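`Cc1cccc([C:2]#[N+:8][S-:9])c1.CS[C:6]#[CH:4]>>CS[c:6]1[s:9][n:8][c:2](-c2cccc(C)c2)[cH:4]1`

`Cc1cccc([C:2]#[N+:8][S-:9])c1.Cl[C:6]#[CH:4]>>Cc1cccc(-[c:2]2[n:8][s:9][c:6](Cl)[cH:4]2)c1`

The pair shown is made of two reactions of a single class: from left to right as drawn, a 1,3-dipolar cycloaddition of a nitrile sulfide to an alkyne each time.

One group is swapped between the two: the methylthio member has a methylthio group on C6, and the chloro member has a chloro group there. On the left-hand side of each reaction stand two molecules. One is shared by both members, a nitrile sulfide with the chain C2, N8, S9 and a methylphenyl ring on C2. The other is a terminal alkyne, with hydrogen on C4 and the swapped group on C6. On the right-hand side stands one molecule, built on a five-membered ring of S9, N8, C2, C4 and C6. The right-hand side of both members has two bonds that the left-hand side lacks: C2-C4 forms and S9-C6 forms. No bond is gone outright. C2-N8 and C4-C6, drawn as triple bonds on the left, are ring bonds on the right. The swapped group stands on C6 on both sides, so it sits directly on an atom whose bonds change: on the left on an alkyne carbon, on the right on the ring carbon bonded to S9 and C4. In the methylthio member, the sulfur attached to C6 lies outside the ring; S9 is the ring sulfur.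

Neither the kind of energy nor the level changes: each number is an electronic reaction energy at B3LYP-D3(BJ)/def2-SVP; structures are not part of the comparison: reactants and products are the gas-phase ones in both media; which member has the lower, that is the more negative, reaction energy is said only for differences above 1.0 kcal/mol; either member's reaction energy is a difference between the separate, relaxed molecules of the two sides: right-hand side less left-hand side.

The methylthio member has a reaction energy of -81.0 kcal/mol in the gas phase, the chloro member one of -83.7 kcal/mol: a difference of 2.7 kcal/mol, and the chloro member lies lower.

In a conductor-like polarizable continuum model of acetonitrile, -77.9 kcal/mol is computed as the reaction energy of the methylthio member, -80.3 kcal/mol as that of the chloro member: the chloro member is lower in reaction energy by 2.4 kcal/mol.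

The difference, the chloro member's reaction energy less the methylthio member's, is itself a reaction energy: that of a formal exchange, the chloro member's reaction run forwards and the methylthio member's run backwards.

Between the gas phase and the conductor-like model of acetonitrile the shifts in reaction energy are +3.1 kcal/mol for the methylthio member, +3.4 kcal/mol for the chloro member: the difference goes from -2.7 kcal/mol to -2.4 kcal/mol, a change of 0.3 kcal/mol.

For this class the count runs over 363 pairs, which draw on 281 reactions: the median shift of a reaction energy is 3.5 kcal/mol in size, the median change of a difference 0.4 kcal/mol; eight in ten differences change by 1.0 kcal/mol or less; a lower member is named in the gas phase in 186 pairs; in the conductor-like model of acetonitrile that member stays lower in 168, gives way in 6, and the call is too close in 12; this pair was itself counted.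

On a further pair from this class, carry the difference in the gas phase over unchanged; eight times out of ten the difference in the conductor-like model of acetonitrile lies within 1.0 kcal/mol of that; the lower member stays the lower in 168 of 186 pairs that can be ranked; for a single reaction energy the median shift is 3.5 kcal/mol, two times the difference's 0.4 kcal/mol or more; whether the continuum model is right in itself, these counts do not say.

This pair's own difference changes by 0.3 kcal/mol between the two settings, within the rule's 1.0 kcal/mol; the chloro member stays the lower member, in the gas phase and in the conductor-like model of acetonitrile.

How often such an estimate holds was counted on some computed cases of the class; for further cases it may hold less often.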